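`CS(=O)(=O)[N:2]1[CH2:5][CH2:3][CH:4]([c:6]2[nH]nc(-c3ccc(Cl)cc3)c2-c2ccncc2)[CH2:1][CH2:7]1`

The ring C5-C3-C4-C1-C7-N2 is the part that moves, and you asked what it does and what that costs; here is the whole molecule: `CS(=O)(=O)[N:2]1[CH2:5][CH2:3][CH:4]([c:6]2[nH]nc(-c3ccc(Cl)cc3)c2-c2ccncc2)[CH2:1][CH2:7]1`.

Read the ring first. It holds a single nitrogen, N2, and its other members are carbons: C5, C3, C1 and C7 are methylene groups, and C4 holds one hydrogen and one substituent. N2 carries a methanesulfonyl group, with the sulfur bonded straight to the ring nitrogen. C4, across the ring from N2, carries C6, a carbon of an aromatic pyrazole ring. Beside C6 in that pyrazole stand the nitrogen bearing hydrogen and a carbon bearing a pyridine ring, and the next carbon along bears a phenyl ring with chlorine at its far end.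

No bond forms or breaks: this is a piperidine ring leaving its chair. All the figures below come from one calculation. Behind energies and geometries stands a neural network potential named OrbMol v2.

The drawing leaves several things open. Where does C6 point in the starting chair? Which shape does the ring reach? Does the ring pucker deeper on the way, and does the geometry at N2 change? How much energy does the trip take, and where does the final form lie against the start?

In the chair, C6 on C4 is equatorial. The ring begins as a chair and finishes as a twist-boat. In the chair the ring's puckering amplitude is 0.58 Å, at the saddle point 0.61 Å, in the twist-boat 0.75 Å. The total of the bond angles around N2 goes from about 350° in the chair to 359° at the saddle point and to about 355° in the twist-boat.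

The potential approximates ωB97M-V with def2-TZVPD. Now for the cost of the trip. The zero is the starting form, in gas-phase electronic energy. Reaching the saddle point takes a 9.7 kcal/mol barrier. The path began from one starting conformer. Counted from the start, the final form is 5.7 kcal/mol higher. From the twist-boat the ring faces a barrier of 4.0 kcal/mol for the way back. That completes the path as followed here. Other ways out of this chair, and the other chair, were not computed.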